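`[CuH:3]<-1(<-[C]2N(CCN2c2c(C)cc(cc2C)C)c2c(cc(C)cc2C)C)<-[CH:1](=[CH2:4]1)Cn1c2c(nccc2)n(-c2cc3c(cc2)OCOC3)c1=O`

Okay, start at the metal: next to Cu3 sit the hydride H3, the alkene C1-C4 held side-on, and an ancillary ligand through its carbon. Here is the step: `[CuH:3]<-1(<-[C]2N(CCN2c2c(C)cc(cc2C)C)c2c(cc(C)cc2C)C)<-[CH:1](=[CH2:4]1)Cn1c2c(nccc2)n(-c2cc3c(cc2)OCOC3)c1=O>>[Cu:3](<-[C]1N(CCN1c1c(cc(cc1C)C)C)c1c(C)cc(C)cc1C)[CH2:4][CH2:1]Cn1c2cccnc2n(-c2ccc3OCOCc3c2)c1=O`. In the starting complex Cu3 carries a dimesityl imidazolidinylidene carbene. Moving outward, C4 is a bare terminal methylene, while C1 carries a methylene group that leads to a ring nitrogen of a fused system, built from a cyclic urea and an aromatic nitrogen ring. The other urea nitrogen carries an aryl group with a fused oxygen-containing ring. None of that outer part changes its connections in this step. The step is the shift of a hydride from copper to the inner carbon of a bound alkene. In the drawing C1-H3 forms, and Cu3-H3 and Cu3-C1 break. A neural network potential named OrbMol v2 yielded both energies and geometries; the potential was trained to reproduce ωB97M-V/def2-TZVPD, and geometries and energies carry a correction from a small network, which learned at that level from related steps but from none that leave copper on the end carbon.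

Now the open questions, as the picture alone can't settle them. Which alkene carbon takes H3, and who decided that? The direction of addition was set by the drawing and not found by the calculation, and the direction with Cu3 on C1 is not part of this account. Does any other part of the molecule get a turn? No other reactive group of the molecule was tried. Which spin state applies? The complex was computed as a singlet throughout.

On to the shape. How far has H3 moved off copper by the top? Cu3-H3 is 1.55 Å at the start and 1.61 Å in the transition state. C1-H3 is 1.58 Å in the transition structure. Has copper let go of C1 yet? Cu3-C1 is 2.02 Å both at the start and at the transition state. And what happens to the alkene link? At the start C1-C4 is 1.38 Å, at the saddle point 1.45 Å. In the end drawing, Cu3 holds the carbene and C4 as an alkyl carbon, and C1 has gained H3. Bond lengths at the end are left out, as too few were checked.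

Last, the energies: how tall is the climb, and how deep is the end? The zero is the first minimum, in gas-phase electronic energy. The climb costs a barrier that comes to 11.5 kcal/mol. The path was traced from a single initial conformer. The second minimum sits 20.9 kcal/mol below the first, which leaves a barrier of 32.4 kcal/mol for the way back. One caveat to keep in my notes: the electronic energies include no zero-point energy, while a hydrogen moves in this step.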